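`C[C@@:8]1(c2ccncc2)[CH2:2][CH:1]=[N:6]1>>C/[C:8](c1ccncc1)=[N:6]\[CH:1]=[CH2:2]`

`C[C@@:8]1(c2ccccc2)[CH2:2][CH:1]=[N:6]1>>C/[C:8](c1ccccc1)=[N:6]\[CH:1]=[CH2:2]`

The two reactions shown share their class: either one, taken from left to right as drawn, is a four-electron ring opening of a 1-azetine. Both the 4-pyridyl member and the phenyl member have a single molecule on each side, and in each the bonds that change lie among the atoms C8, C2, C1 and N6. Each left-hand side holds a four-membered ring with one nitrogen atom. In that ring, C1 carries one hydrogen and is double-bonded to N6, N6 is single-bonded to C8, C8 is single-bonded to the methylene carbon C2, and C2 is single-bonded to C1. Each right-hand side is an open chain with C8, N6, C1 and C2 in a row. The C2-C8 bond breaks. N6-C8 rises to a double bond and C2-C1 rises to a double bond, while C1-N6 drops to a single bond. The one group changed from member to member is the aromatic ring bonded to C8, an atom whose bonds change; it stands on C8 on both sides, beside a methyl group. The nitrogen of the 4-pyridyl group occupies the ring position opposite the carbon bonded to C8; in the phenyl group, a carbon bearing one hydrogen occupies that position. Which member has the lower, that is the more negative, reaction energy is said only for differences above 1.0 kcal/mol; one definition serves both members: right-hand side less left-hand side, taken between the reactant and the product, each at its lowest located minimum; neither the kind of energy nor the level changes: each number is an electronic reaction energy at B3LYP-D3(BJ)/def2-SVP; the four numbers rest on the structures optimised in the gas phase. In the gas phase, -11.7 kcal/mol is computed as the reaction energy of the 4-pyridyl member, -12.4 kcal/mol as that of the phenyl member; with a difference of 0.7 kcal/mol no lower member is named. For the reaction energy in a conductor-like polarizable continuum model of acetonitrile the calculation returns -11.0 kcal/mol for the 4-pyridyl member and -12.1 kcal/mol for the phenyl member: the phenyl member is lower in reaction energy by 1.1 kcal/mol. On paper, the phenyl member's reaction forwards and the 4-pyridyl member's backwards add up to an exchange, whose energy is the phenyl member's reaction energy less the 4-pyridyl member's. From the gas phase to the conductor-like model of acetonitrile, +0.7 kcal/mol is the shift of the 4-pyridyl member's reaction energy and +0.3 kcal/mol that of the phenyl member's; the difference was -0.7 kcal/mol and becomes -1.1 kcal/mol: a change of 0.4 kcal/mol. For this class the count runs over 313 pairs, which draw on 264 reactions: 0.4 kcal/mol is the median size of a difference's change, 0.9 kcal/mol that of a reaction energy's shift; in eight pairs out of ten the change is 0.8 kcal/mol or less; a lower member is named in the gas phase in 232 pairs; in the conductor-like model of acetonitrile that member stays lower in 218, gives way in none, and the call is too close in 14; the pairs counted for the class include this pair. For a pair of the class that was not counted, carry the difference in the gas phase over unchanged; eight times out of ten the difference in the conductor-like model of acetonitrile lies within 0.8 kcal/mol of that; the ranking is kept in 218 of 232 ranked pairs; a difference changes by 0.4 kcal/mol in the median, a reaction energy on its own shifts by 0.9 kcal/mol: at least twice as much; the counts compare one setting with the other and give no verdict on the continuum model. In this pair the difference changes by 0.4 kcal/mol, within the rule's 0.8 kcal/mol; in the gas phase no lower member can be named, while in the conductor-like model of acetonitrile the phenyl member lies lower.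

How often such an estimate holds was counted on some computed cases of the class; for further cases it may hold less often.

On the same geometries the more reliable ωB97M-V/def2-TZVP gives gas-phase reaction energies of -4.7 kcal/mol for the 4-pyridyl member and -5.4 kcal/mol for the phenyl member.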